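Read the groups at the reacting atoms off the drawn reaction: `C[CH2:8][S:9][S@:4](c1cccc(C(F)(F)F)c1)=[O:7]>>C[CH:8]=[S:9].FC(F)(F)c1cccc([S:4][OH:7])c1`. The step drawn here, read from left to right, is a syn elimination of a thiosulfinate over five centres, giving a thiocarbonyl compound and a sulfenic acid.

The left side holds one molecule, built on two directly bonded sulfur atoms with a different set of groups on each. S9 carries an ethyl group through its methylene carbon C8, and C8 bears a methyl group, H8 and a second hydrogen. S4 carries a benzene ring and O7, which is drawn with a double bond to sulfur, and S4 is drawn with a defined configuration. A trifluoromethyl group stands on the benzene ring, meta to S4. H8 and O7 start on opposite ends of the sulfur-sulfur link.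

Two bonds break and one forms. H8 passes from C8 to O7: H8-C8 breaks and H8-O7 forms. S9-S4 breaks, and the one molecule becomes two. C8-S9 rises to a double bond. The thiocarbonyl compound on the right has a methyl group and one hydrogen on C8, with S9 as a terminal atom bearing no hydrogen. In the sulfenic acid, S4 holds the benzene ring and a single bond to O7, O7 bears the former H8, and S4 has no configuration marked. No atom carries a formal charge on either side.

As its zero a barrier has the reactant at its lowest located minimum; the geometries are those optimised in the gas phase, and a solvent model enters by single-point energies on them; one level serves throughout, B3LYP-D3(BJ)/def2-SVP, and the energies are electronic. This step's barrier is 17.7 kcal/mol in a conductor-like polarizable continuum model of acetonitrile and 17.2 kcal/mol in the SMD (solvation model based on density) continuum model of acetonitrile: a change of -0.5 kcal/mol. Across the 89 steps counted in this class, the same change of model shifts the barrier by -0.5 kcal/mol in the median, and by -0.7 kcal/mol to -0.3 kcal/mol in eight of ten; this step belongs to those counted and lies within that span. When a further step of the class is taken up, the barrier in the conductor-like model of acetonitrile less 0.5 kcal/mol serves as the estimate of the one in the SMD model of acetonitrile; the margin on that is 0.2 kcal/mol, the span's greatest distance from the median; what the margin covers is the shift's spread among the counted steps, not a model's error. Put to this step, the rule gives 17.7 kcal/mol less 0.5 kcal/mol, or 17.2 kcal/mol: to the tenth the barrier computed in the SMD model of acetonitrile; had nothing been taken off, 0.5 kcal/mol would lie between the two. Oxidised sulfur needs a larger basis than def2-SVP. On the same geometries the more reliable ωB97M-V/def2-TZVP puts this step's gas-phase barrier 12.6 kcal/mol higher than B3LYP-D3(BJ)/def2-SVP does.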